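Notes to self, one step to keep straight: `C(n1nc(c(C(=O)NCc2ccc(F)cc2)[c:8]([O-:6])c1=O)C(F)(F)F)c1ccccn1.C[CH2:4][Br:5]>>c1ccnc(Cn2c(=O)[c:8]([O:6][CH2:4]C)c(C(=O)NCc3ccc(F)cc3)c(C(F)(F)F)n2)c1.[Br-:5]`.

The forecaster thought O6 would be a weak nucleophile for an oxyanion. Its charge should spread through C8 into the ring and, the forecaster mistakenly thought, into the ring carbonyl, which is in fact cross-conjugated and cannot take up that charge by resonance. The trifluoromethyl group and the neighbouring amide carbonyl should stabilize the anion further. The forecaster reasoned that a contact from the amide hydrogen to O6 might have to loosen partly as O6 donates its electrons. All of this should raise the barrier relative to a simple phenoxide. The methyl group on C4 was thought to add some further hindrance compared with a methyl halide. Departing bromide was thought to gain little stabilization. The forecaster reasoned that so stabilized an anion would make the step close to thermoneutral. It concluded that the barrier would stand above that of ordinary alkoxides. The forecaster reasoned that a weak nucleophile and a near-balanced reaction energy would stretch C4-Br5 clearly past its normal length at the transition state. O6-C4 should stay clearly longer there than a finished ether bond.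

Now to the calculation, and the drawn structures come before any number. As drawn, the step is an SN2 attack on an alkyl halide by an aryloxide. In the substrate, O6 carries the formal negative charge and is bonded to C8. The bromoethane has Br5 on C4. O6-C4 forms and C4-Br5 breaks.

Both energies and geometries rest on OrbMol v2, which is a neural network potential. For the energies, the scale is gas-phase free energy (low modes after Grimme, at 298 K and 1 atm), from the two partners' complex, unless noted. The calculation lands on a barrier that comes to 24.8 kcal/mol. The blind guess of 25.0 kcal/mol for the barrier ended up 0.2 kcal/mol too high. The barrier is that of a single starting conformer.

Next, the look of the saddle point. For the bonds and the charges, GFN2-xTB supplied charges and Wiberg bond orders. The two reacting bonds appear as O6-C4 with a bond order of 0.38 at the saddle and C4-Br5 with a bond order of 0.43. On the ring side, the same structure has C8-O6 with a bond order of 1.34. Its angle across the reacting carbon is O6-C4-Br5 at 165° at the transition state. As for the two partners, the substrate has given up charge at the transition state, and the bromoethane has taken up charge at the transition state.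

Now the bond that breaks. In the reactant, the bromoethane shows C4-Br5 of length 1.97 Å in the path's first minimum. The optimised saddle point has C4-Br5 at 2.61 Å in the transition state. The guess of 2.42 Å for C4-Br5 turned out 0.19 Å too short.

Then the new bond. The product has O6-C4 measuring 1.48 Å at the product end of the path. The saddle point has O6-C4 of length 1.93 Å at the saddle point. The guess of 2.00 Å for O6-C4 was 0.07 Å too long. The potential imitates ωB97M-V in def2-TZVPD.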